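Cyano, nitro and trifluoromethyl groups all sit on or next to the reacting atoms of `N#C[C:7]#[N+:9][O-:4].O=[N+]([O-])/[CH:1]=[CH:2]/C(F)(F)F>>N#C[C:7]1=[N:9][O:4][C@@H:1]([N+](=O)[O-])[C@@H:2]1C(F)(F)F`. In the nitrile oxide, the cyano group is attached to C7, C7 is joined to N9 by a triple bond, and N9 carries O4; as drawn, N9 bears a formal positive charge and O4 a formal negative one. The chain of C7, N9 and O4 thus has a carbon at one end and an oxygen at the other. In the alkene, C1 and C2 share the double bond and each carries one hydrogen; C1 bears the nitro group, C2 bears the trifluoromethyl group, and the two groups are drawn trans. The product shows which ends meet: O4 is bonded to C1, the carbon with the nitro group, and C7 is bonded to C2, the carbon with the trifluoromethyl group. Read around the product ring, the atoms are C7, N9, O4, C1 and C2, and then C7 again: a five-membered ring, with the cyano group still on C7. Two bonds form, C7-C2 and O4-C1, and no drawn bond breaks. In the same step, C2-C1 drops to a single bond and the triple bond C7-N9 drops to a double bond. N9-O4 is drawn as a single bond on both sides. The product carries no formal charge on N9 or O4, while the nitro group keeps its own pair of charges. C1 and C2 each keep one hydrogen and are drawn as stereocentres. The question now is how high the barrier of this step stands. No structure was relaxed in a solvent: each number there rests on single points at the gas-phase geometries and is set against the gas phase; energies are electronic, at B3LYP-D3(BJ)/def2-SVP, the barrier counted from the complex of the two partners; 0.5 kcal/mol or less counts as about the same. For this step the calculation gives a barrier of 14.6 kcal/mol in the gas phase. The saddle point holds the reacting atoms C7, N9, O4, C1 and C2 in a ring of five atoms. For acetonitrile, the conductor-like model raises the barrier by 0.2 kcal/mol; SMD raises it by 0.7 kcal/mol: the first counts as about the same as in the gas phase. For toluene, the conductor-like model raises the barrier by 0.1 kcal/mol; SMD raises it by 0.9 kcal/mol: the first counts as about the same as in the gas phase. Between the two solvents in the conductor-like model the barrier differs by 0.1 kcal/mol, which counts as about the same. By charge is meant the IAO charge. The labelled atoms are C7, N9 and O4 of the nitrile oxide and C1 and C2 of the alkene, and at them C7-C2 and O4-C1 form, C2-C1 drops to a single bond and C7-N9 drops to a double bond. Signs aside, the labelled atoms bear 0.13 e less charge at the transition state than at the reactant end of the path. Of every 100 steps computed alike whose labelled atoms bear over 0.10 e less charge, signs aside, at the transition state, acetonitrile in the conductor-like model lowers the barrier in 31, leaves it about the same in 36 and raises it in 33: this step is one of the 36 with about the same barrier; in SMD acetonitrile raises this step's barrier.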